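Start with what sits on the reacting carbons. The furan `Cl[c:8]1[cH:7][cH:5][cH:9]o1` carries a chlorine on C8, next to the ring oxygen, while C9, on the other side of that oxygen, bears only a hydrogen. Between them run C7 and C5, each with one hydrogen. The alkene partner `[CH2:3]=[C:1](C)C=O` has a methyl group and an aldehyde group on C1, and C3 is a plain methylene end. With labels the whole step is `Cl[c:8]1o[cH:9][cH:5][cH:7]1.C[C:1](C=O)=[CH2:3]>>C[C@:1]1(C=O)[C@@:8]2(Cl)O[C@H:9]([CH:5]=[CH:7]2)[CH2:3]1`.

Two bonds form: C8-C1 is a new bond and C9-C3 is a new bond. So the chlorinated carbon of the furan is joined to the fully substituted carbon of the alkene, and the two carbons that carry only hydrogens meet each other. C8-C7 drops to a single bond, C5-C9 drops to a single bond, and C1-C3 drops to a single bond, while C7-C5 rises to a double bond. The product `C[C@@:1]1(C=O)[CH2:3][C@H:9]2[CH:5]=[CH:7][C@:8]1(Cl)O2` keeps the oxygen as a bridge between C8 and C9. At the saddle point the reacting atoms form a ring of six atoms, and the approach is exo with the aldehyde partner s-cis.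

The saddle point and the minima on both sides were optimised at B3LYP-D3(BJ)/def2-SVP; the other levels are single points on those structures. A word on conventions: unless something else is named, an energy here is an electronic energy at B3LYP-D3(BJ)/def2-SVP in the gas phase, and a barrier is counted from the separated molecules.

What does a chemist who reads a barrier for this cycloaddition need to ask? How far does the number depend on the level named beside it? Does a swap of basis set alone matter here? What happens with the two other levels?

Taking the change of basis set to begin with, in electronic energy in the gas phase, the change from B3LYP-D3(BJ)/def2-SVP to B3LYP-D3(BJ)/6-31G(d)//B3LYP-D3(BJ)/def2-SVP moves the barrier, counted from the separated molecules, by 0.4 kcal/mol, which counts as about the same. For the next level, in electronic energy in the gas phase, the change from B3LYP-D3(BJ)/def2-SVP to ωB97X-D/6-311+G(d,p)//B3LYP-D3(BJ)/def2-SVP raises the barrier, counted from the separated molecules, by 4.9 kcal/mol. For the remaining one, in electronic energy in the gas phase, the change from B3LYP-D3(BJ)/def2-SVP to ωB97M-V/def2-TZVP//B3LYP-D3(BJ)/def2-SVP raises the barrier, counted from the separated molecules, by 6.0 kcal/mol.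

Now the barriers themselves, in the same order. The geometry's own level has a 16.6 kcal/mol barrier in electronic energy above the separated molecules at B3LYP-D3(BJ)/def2-SVP in the gas phase. The calculation then gives a 16.2 kcal/mol barrier in electronic energy above the separated molecules at B3LYP-D3(BJ)/6-31G(d)//B3LYP-D3(BJ)/def2-SVP in the gas phase. Next comes a 21.5 kcal/mol barrier in electronic energy above the separated molecules at ωB97X-D/6-311+G(d,p)//B3LYP-D3(BJ)/def2-SVP in the gas phase. The series closes with a 22.6 kcal/mol barrier in electronic energy above the separated molecules at ωB97M-V/def2-TZVP//B3LYP-D3(BJ)/def2-SVP in the gas phase.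

How much energy is released once the bicycle is made? The optimisation level comes out with a reaction energy of -9.5 kcal/mol in electronic energy between the separate, relaxed molecules of the two sides at B3LYP-D3(BJ)/def2-SVP in the gas phase. With the other basis set the computed value is a reaction energy of -10.9 kcal/mol in electronic energy between the separate, relaxed molecules of the two sides at B3LYP-D3(BJ)/6-31G(d)//B3LYP-D3(BJ)/def2-SVP in the gas phase. After that stands a reaction energy of -13.4 kcal/mol in electronic energy between the separate, relaxed molecules of the two sides at ωB97X-D/6-311+G(d,p)//B3LYP-D3(BJ)/def2-SVP in the gas phase. The remaining single point yields a reaction energy of -14.0 kcal/mol in electronic energy between the separate, relaxed molecules of the two sides at ωB97M-V/def2-TZVP//B3LYP-D3(BJ)/def2-SVP in the gas phase.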